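`c1ccc([N-:4][N+:6]#[CH:2])cc1.CNC(=O)[CH:5]=[CH2:8]`

The ring in which the bonds change has five atoms: C2, N6 and N4 come from one partner, C5 and C8 from the other. Drawn out, the reaction is `c1ccc([N-:4][N+:6]#[CH:2])cc1.CNC(=O)[CH:5]=[CH2:8]>>CNC(=O)[C@@H:5]1[N:4](c2ccccc2)[N:6]=[CH:2][CH2:8]1`. As drawn, from left to right, this step is a 1,3-dipolar cycloaddition of a nitrile imine to an alkene.

Going through the left side for my own use. In `[CH:2]#[N+:6][N-:4]c1ccccc1` the chain runs C2, N6, N4: C2 carries one hydrogen and a triple bond to N6, N6 carries the formal plus charge, and N4 carries the formal minus charge and the phenyl ring. In `[CH2:8]=[CH:5]C(=O)NC` the double bond is C8-C5: C8 is the methylene end, and C5 holds one hydrogen and the methylamide group.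

Two bonds form, C2-C8 and N4-C5, and they join the chain of three atoms to the pair of two. C8-C5 drops to a single bond. C2-N6 is triple on the left of the arrow and double on the right, and the formal charges on N6 and N4 are gone from the drawing. In `CNC(=O)[C@H:5]1[CH2:8][CH:2]=[N:6][N:4]1c1ccccc1` the phenyl ring stays on N4, C5 is now a stereocentre holding the amide group next to N4, and C8 is a methylene between C5 and C2.

Conventions for these notes: what follows is electronic energy at B3LYP-D3(BJ)/def2-SVP in the gas phase, with each barrier counted from the complex of the two partners, wherever nothing else is named. The charges are IAO charges and the bond orders are of Wiberg's kind, in the IAO basis.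

The atoms to watch are C2 and C8, N4 and C5. In the calculation, at 1% of the stretch of the path in which the bonds change, the electronic energy at B3LYP-D3(BJ)/def2-SVP in the gas phase is 2.1 kcal/mol above the complex of the two partners, with C2-C8 at 2.61 Å (bond order 0.09), N4-C5 at 2.81 Å (0.05).

Where does the transition state lie? The transition state is reached at 21% of the stretch of the path in which the bonds change.

How much of the bond change is done at that point? The two forming bonds have made 19% of their change in bond order at the transition state, on average: by that measure (under 40% early, over 60% late) it is early; where it lies on the way, in per cent of the stretch, is another measure.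

How high is the barrier? Here the calculation gives a barrier that comes to 4.3 kcal/mol above the complex of the two partners, in electronic energy at B3LYP-D3(BJ)/def2-SVP in the gas phase. Beside it stands a barrier that comes to 7.3 kcal/mol above the complex of the two partners, in electronic energy at ωB97M-V/def2-TZVP//B3LYP-D3(BJ)/def2-SVP in the gas phase.

The path has a single stage.

Do C2-C8 and N4-C5 change together or one after the other? Along the path N4-C5 lags behind C2-C8.

Per bond, C2-C8 is half changed at 34% of the stretch of the path in which the bonds change, and N4-C5 is half changed at 63% of that stretch.

Now for C2-C8 and N4-C5 once more. Along the computed path, at 97% of the stretch of the path in which the bonds change, the electronic energy at B3LYP-D3(BJ)/def2-SVP in the gas phase is 42.1 kcal/mol below the complex of the two partners, with C2-C8 at 1.51 Å (bond order 1.00), N4-C5 at 1.67 Å (0.85).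

From the point at 97% of that stretch the energy has 14.7 kcal/mol yet to fall to the minimum at the product end of the path. The step comes out with a reaction energy that comes to -56.8 kcal/mol between the minima at the two ends of the path, in electronic energy at B3LYP-D3(BJ)/def2-SVP in the gas phase.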